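As drawn in `[N-:9]=[N+:4]=[O:6].FC(F)(F)c1ccc([C:8]#[CH:1])cc1>>FC(F)(F)c1ccc(-[c:8]2[o:6][n:4][n:9][cH:1]2)cc1`, C8 bears the aryl ring with its para trifluoromethyl group, C1 bears a hydrogen, and O6 and N9 are the two ends of a three-atom chain with N4 at its centre. The new bonds O6-C8 and N9-C1 close a five-membered ring.

As drawn, from left to right, this step is a 1,3-dipolar cycloaddition of nitrous oxide to an alkyne.

How high should the barrier be? The forecaster reasoned that this dipole would be a reluctant partner. It reasoned that the frontier orbitals of the dipole would match an ordinary alkyne poorly. Bending the chain should cost energy on the way to bond formation as well.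

How far downhill should the step go? The forecaster argued that two new bonds would be made at the expense of two pi bonds. That should make the step exothermic. The forecaster judged that the weak nitrogen-oxygen bond of the new ring would limit the energy released.

What number belongs to the saddle point? From here on, energies are given in electronic energy at ωB97M-V/def2-TZVP//B3LYP-D3(BJ)/def2-SVP in the gas phase and a barrier is counted from the separated molecules, unless something else is named. The calculation gives a barrier of 29.1 kcal/mol at ωB97M-V/def2-TZVP//B3LYP-D3(BJ)/def2-SVP in the gas phase, in electronic energy, above the separated molecules. The blind forecast of 29.0 kcal/mol for the barrier in electronic energy above the separated molecules at ωB97M-V/def2-TZVP//B3LYP-D3(BJ)/def2-SVP in the gas phase came out 0.1 kcal/mol too low, which counts as a hit.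

Does the kind of energy change that figure? Zero-point energy is the vibrational energy that a molecule keeps even in its lowest state. Once it is included, the climb stands at a barrier of 29.6 kcal/mol at ωB97M-V/def2-TZVP//B3LYP-D3(BJ)/def2-SVP in the gas phase, in electronic energy with zero-point energy, above the separated molecules. Enthalpy shows a barrier of 29.1 kcal/mol at ωB97M-V/def2-TZVP//B3LYP-D3(BJ)/def2-SVP in the gas phase, in enthalpy, above the separated molecules.

Free energy is the next kind to place, with a barrier of 39.4 kcal/mol at ωB97M-V/def2-TZVP//B3LYP-D3(BJ)/def2-SVP in the gas phase, in free energy (harmonic, 1 atm), above the separated molecules. A separate treatment of the low modes yields a barrier of 40.4 kcal/mol at ωB97M-V/def2-TZVP//B3LYP-D3(BJ)/def2-SVP in the gas phase, in free energy (low modes after Grimme, 1 atm), above the separated molecules. The standard state then enters, and the harmonic treatment shows a barrier of 37.5 kcal/mol at ωB97M-V/def2-TZVP//B3LYP-D3(BJ)/def2-SVP in the gas phase, in free energy (harmonic, 1 M), above the separated molecules. Both refinements at once bring a barrier of 38.5 kcal/mol at ωB97M-V/def2-TZVP//B3LYP-D3(BJ)/def2-SVP in the gas phase, in free energy (low modes after Grimme, 1 M), above the separated molecules.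

From where is the climb counted? The reactant end of the path is a minimum of its own, the complex of the two molecules. Taken from there, the calculation has a barrier of 31.6 kcal/mol at ωB97M-V/def2-TZVP//B3LYP-D3(BJ)/def2-SVP in the gas phase, in electronic energy, above the complex of the two partners. Free energy from that same zero shows a barrier of 33.4 kcal/mol at ωB97M-V/def2-TZVP//B3LYP-D3(BJ)/def2-SVP in the gas phase, in free energy (low modes after Grimme, 1 M), above the complex of the two partners.

Where does the step lead?

The geometry level finds a -41.4 kcal/mol reaction energy at B3LYP-D3(BJ)/def2-SVP in the gas phase, in electronic energy, between the minima at the two ends of the path.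

The step has a -43.2 kcal/mol reaction energy at ωB97M-V/def2-TZVP//B3LYP-D3(BJ)/def2-SVP in the gas phase, in electronic energy, between the minima at the two ends of the path.

It also has a -45.6 kcal/mol reaction energy at ωB97M-V/def2-TZVP//B3LYP-D3(BJ)/def2-SVP in the gas phase, in electronic energy, between the separate, relaxed molecules of the two sides.

The blind forecast of -23.0 kcal/mol for the reaction energy in electronic energy between the separate, relaxed molecules of the two sides at ωB97M-V/def2-TZVP//B3LYP-D3(BJ)/def2-SVP in the gas phase came out 22.6 kcal/mol too high.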